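The forecaster thought at once of a shift of one carbon from nitrogen to carbon through a four-membered ring. The reaction is `[H]/N=[C:4](/N)[NH:9][C:5](N)=[C:7](C)C>>[H]/N=[C:4](/N)[C:7](C)(C)/[C:5](N)=[N:9]/[H]`. In the reactant `[H]/N=[C:4](/N)[NH:9][C:5](N)=[C:7](C)C`, C4 is bonded to N9, N9 to C5, and C5 is double-bonded to C7, which bears two methyl groups. In the product `[H]/[N:9]=[C:5](\N)[C:7](C)(C)/[C:4](N)=N\[H]`, C4 sits on C7. So C4-C7 forms and N9-C4 breaks. The drawn structures also show that N9-C5 rises to a double bond and that C5-C7 drops to a single bond. The four reacting atoms, C4, N9, C5 and C7, make up the ring.

The forecaster reasoned that a four-centre shift of this kind has no helpful orbital overlap and would have to lean on charge separation. It pictured the N9, C5, C7 unit as carrying negative charge and C4, with its two nitrogen neighbours, as a well-supported cation. The forecaster argued that support on both sides should take something off the cost of the four-centre arrangement, and that the barrier should stay high all the same. It expected C4 to hover over the middle of the three-atom unit with both partial bonds stretched. The forecaster judged the step to give off a little energy, so it expected a central transition state. It reasoned that the breaking bond to nitrogen should be the shorter of the two partial bonds because a carbon-nitrogen bond is shorter by nature.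

Now the calculation, geometry to begin with. The saddle point shows lengths of 2.09 Å for C4-C7 and 1.56 Å for N9-C4 at the transition state. For the electronic picture a convention is needed: the bond orders are of Wiberg's kind, in the IAO basis and the charges are IAO charges, at B3LYP-D3(BJ)/def2-SVP on the data set's geometries. The calculation gives a bond order of 0.40 for C4-C7 at the transition state and a bond order of 0.77 for N9-C4. The two bonds inside the three-atom unit show a bond order of 1.43 for N9-C5 and a bond order of 1.07 for C5-C7. On how far each has come: C4-C7 has made 42% of its change in bond order, and N9-C4 has made 30% of its change in bond order. On the pair as a whole, the two forming and breaking bonds have made 36% of their change in bond order on average. The calculation also gives a synchronicity of 0.83 at the transition state. As for the charges, the calculation puts 0.34 e on C4 at the transition state, -0.33 e on N9 and -0.17 e on C7.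

The energies need their convention too: unless something else is named, an energy here is an electronic energy at B3LYP-D3/TZVP in the gas phase, and a barrier is counted from the reactant as the data set optimised it on its own. The saddle point and the energies, at B3LYP-D3/TZVP, come from the RGD1 data set, which assigned the saddle point to this reaction with a trained classifier and reports no path followed from it at a DFT level; ours, on the data set's geometries, are the bond orders and charges, at B3LYP-D3(BJ)/def2-SVP. For the forward direction the calculation gives a barrier of 61.2 kcal/mol in electronic energy at B3LYP-D3/TZVP in the gas phase (above the reactant as the data set optimised it on its own). Between the two sides it gives a reaction energy in electronic energy at B3LYP-D3/TZVP in the gas phase (between the molecules of the two sides, each as the data set optimised it on its own) that comes to -2.5 kcal/mol. For the way back it gives a reverse barrier in electronic energy at B3LYP-D3/TZVP in the gas phase (above the product as the data set optimised it on its own) that comes to 63.7 kcal/mol.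

That leaves the verdicts, item by item. On the forming bond: the blind forecast of 2.15 Å for C4-C7 at the transition state came out 0.06 Å too long, which counts as a hit. On the breaking bond: the forecast of 1.95 Å for N9-C4 came out 0.39 Å too long. On the position of the saddle point: the blind forecast that the transition state would be central does not hold: the transition state is early. On the barrier: the blind forecast of 42.0 kcal/mol for the barrier in electronic energy at B3LYP-D3/TZVP in the gas phase (above the reactant as the data set optimised it on its own) came out 19.2 kcal/mol too low.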